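In `C[Si](C)(C)[C:7]1=[CH:1][CH2:2][C:8](=[O:5])[CH2:3]1` a trimethylsilyl group sits on C7, one of the two alkene carbons of the ring, and a hydrogen sits on the other alkene carbon, C1. The carbonyl carbon C8 carries O5 and has a methylene group on each side, C2 and C3. The whole step as drawn is `C[Si](C)(C)[C:7]1=[CH:1][CH2:2][C:8](=[O:5])[CH2:3]1>>C[Si](C)(C)[C:7]([CH:1]=[CH2:2])=[CH2:3].[C-:8]#[O+:5]`. The step drawn here, read from left to right, is a cheletropic loss of carbon monoxide from a cyclic ketone to a diene.

Going round the ring, the atoms run C7, C1, C2, C8, C3 and back to C7. That makes a five-membered ring, with the alkene on the side opposite the carbonyl group.

Two bonds break, C2-C8 and C3-C8, and both start at the carbonyl carbon. No pair of atoms that was unbonded in the ketone gets a new bond. Each breaking bond ends on a methylene carbon, and each of those carbons bears two hydrogens, in the ketone and in the diene alike. The difference between the two sits one atom further out. C2 is attached to C1, which bears a hydrogen. C3 is attached to C7, which bears the silyl group. The silyl group therefore stands next to the carbon of one breaking bond and is absent from the neighbour of the other.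

Now the bonds that stay. C2-C1 rises to a double bond. C7-C3 rises to a double bond. C1-C7 drops to a single bond. Read along the chain, the product `C[Si](C)(C)[C:7]([CH:1]=[CH2:2])=[CH2:3]` runs C3, C7, C1, C2, with methylene groups at both ends, and the ring is gone. C7 keeps the silyl group and now stands inside the diene, as one of its two inner carbons. The three methyl groups on silicon take no part in the change, and no hydrogen moves between atoms.

The other fragment is `[C-:8]#[O+:5]`, made up of C8 and O5. The double bond of the ketone is drawn there as a triple bond, with a formal negative charge on C8 and a formal positive charge on O5. The ketone carries no formal charges. One molecule goes in and two come out.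

Energies are electronic, at B3LYP-D3(BJ)/def2-SVP in the gas phase, counted from the minimum at the reactant end of the path; how far a bond has come means the share made of its change in Wiberg bond order between the path's two ends. This step's barrier is 53.3 kcal/mol and its reaction energy +29.6 kcal/mol. At the saddle point C2-C8 measures 2.16 Å (bond order 0.39) and C3-C8 measures 2.08 Å (bond order 0.43). On the mean the two breaking bonds have come 58% of their way at the saddle point; the 333 steps of its class computed alike show a median of 58%, eight of ten between 56% and 60%: this step lies inside that span. Up to a reaction energy of +28.4 kcal/mol, their median, these steps make up the less uphill half, with saddle points at a median of 57%; the other half at 58%: within a point of each other: in this class the two halves do not part; this step is of the more uphill half. Three classes, computed alike and ordered by their median reaction energies, each with that median and, behind it, the median of how far the bonds have come at its saddle points: a 1,3-dipolar cycloaddition of a nitrile imine to an alkene, 273 steps: -56.0 kcal/mol, 23%; a 4 pi electrocyclic ring closure of a pentadienyl cation, 43 steps: -19.5 kcal/mol, 29%; this step's class, 333 steps: +28.4 kcal/mol, 58%. Eight of ten or more of the steps of this step's class keep within 2 points of its median; allow for as much on a next step of the class.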